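All the forecaster had was this drawing: `c1ccccc1-c1ccc(C[N:3](Cc2oc(cc(c2O)=O)C)CCC[CH2:5][Br:2])cc1>>c1cc(C[N+:3]2([CH2:5]CCC2)Cc2c(O)c(=O)cc(o2)C)ccc1-c1ccccc1.[Br-:2]`. The forecaster reasoned that N3 would attack C5 from the back. The step is a displacement of bromide by an amine of the same chain, which closes a ring. What can be read from the drawing alone? N3-C5 forms and C5-Br2 breaks. The product has a five-membered ring and a formal positive charge on nitrogen, and a bromide ion stands beside it.

What has to be known about this step? The height of the barrier comes before anything else. The forecaster argued that the developing charges would find no help in the gas phase, which should keep the barrier up. It reasoned that the five-membered closure and the good donor nitrogen should pull the barrier down. The forecaster expected the tether to bend the approach of N3 to C5 and to work against the closure. The forecaster weighed these effects against each other and named a figure for the barrier.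

And how far apart should the reacting atoms stand at the saddle point? The forecaster pictured a late transition state with the charges well separated. It expected C5-Br2 to be well stretched from a normal length. It expected N3-C5 to be fairly advanced, but it should remain longer than the final bond.

The origin of both geometries and energies is a neural network potential, OrbMol v2. Gas-phase electronic energy is meant, measured from the minimum on the reactant side.

How high is the climb? The computation shows a barrier of 27.2 kcal/mol. The blind forecast of 25.0 kcal/mol for the barrier was 2.2 kcal/mol too low. And the energy balance of the ring closure? Here the answer is a reaction energy of 10.1 kcal/mol from start to end of the path, the products staying together as an ion pair. The path was traced from a single initial conformer.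

Now the bonds themselves, and a definition is needed before they can be judged. Wiberg bond orders are those of GFN2-xTB. What does the saddle point look like by that measure? It has N3-C5 with a bond order of 0.34 at the saddle and C5-Br2 with a bond order of 0.54.

What of the lengths, which can be checked one bond at a time? For the bond to bromine, the computed structures have a C5-Br2 distance of 1.95 Å in the path's first minimum, set beside C5-Br2 measuring 2.52 Å at the saddle. The forecast of 2.55 Å for C5-Br2 turned out 0.03 Å too long. For the bond to nitrogen, the optimised structures give N3-C5 measuring 1.53 Å at the product end of the path, set beside an N3-C5 distance of 2.01 Å in the transition structure. The guess of 2.05 Å for N3-C5 turned out 0.04 Å too long. The potential approximates ωB97M-V/def2-TZVPD. The uphill reaction energy belongs to the gas phase. A polar solvent stabilises the ammonium and bromide ions, and there such a ring closure runs downhill.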